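How far along its path does the saddle point of this step lie, and where does that place the step among others of its class?

At the reactant end of the path, before any bond has started to change, the step stands as drawn: `C/[N+:4]([CH2-:2])=[CH:9]/C#N.CN(C)[CH:7]=[CH2:3]>>CN(C)[C@@H:7]1[CH2:2][N:4](C)[C@H:9](C#N)[CH2:3]1`. As drawn, from left to right, this step is a 1,3-dipolar cycloaddition of an azomethine ylide to an alkene.

The azomethine ylide `[CH2-:2]/[N+:4](C)=[CH:9]\C#N` holds three reacting atoms in an open chain: C2, N4 and C9. N4 is the middle atom. It carries a methyl group and a formal positive charge, and it is singly bonded to C2 and doubly bonded to C9. C2 is a methylene end with a formal negative charge and no substituent. C9 carries one hydrogen and a cyano group, so the cyano group stands directly on a reacting atom. The alkene `[CH2:3]=[CH:7]N(C)C` supplies the other two reacting atoms, C3 and C7, joined by a double bond. C3 is an unsubstituted methylene end. C7 carries one hydrogen and a dimethylamino group, whose nitrogen is bonded directly to C7. Neither molecule holds a ring.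

The labels give the connections. Two bonds form: C9-C3 and C2-C7. The methylene end of the alkene thus joins the cyano-bearing end of the ylide, and the amino-bearing carbon of the alkene joins the methylene end of the ylide. C3-C7 drops to a single bond. No bond breaks in this step, and the two molecules become one.

The product `CN(C)[C@H:7]1[CH2:3][C@@H:9](C#N)[N:4](C)[CH2:2]1` is a saturated ring of five atoms: four carbons and one nitrogen. Going round it, the order is C7, C2, N4, C9, C3 and back to C7. N4 is now neutral, with three single bonds: to C2, to C9 and to its methyl group. The cyano group on C9 and the dimethylamino group on C7 are ring substituents, separated by C3 on one side and by C2 and N4 on the other. C7 and C9 are both stereocentres as drawn, each with one hydrogen, while C2 and C3 are ring methylene groups. The transition state of this step has the exo shape.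

At B3LYP-D3(BJ)/def2-SVP in the gas phase: electronic energies, counted from the complex of the two partners; a bond's progress is the share made of its change in Wiberg bond order between the path's two ends. The barrier comes to 14.9 kcal/mol, the reaction energy to -34.4 kcal/mol. The saddle point in numbers: C9-C3 2.32 Å (bond order 0.32) and C2-C7 2.31 Å (bond order 0.34). At the saddle point the two forming bonds have come 35% of their way on the mean; its class, 258 steps computed alike, has a median of 27%, with eight of ten from 20% to 30%: this step lies over the upper end of that span. Up to a reaction energy of -43.0 kcal/mol, their median, these steps make up the more downhill half, with saddle points at a median of 26%; the other half at 27%: within a point of each other: in this class the two halves do not part; this step is of the less downhill half. Its class beside two others computed alike, in the order of their median reaction energies; each gives that median and the median of how far the bonds have come at the saddle points: this step's own class, 258 steps: -43.0 kcal/mol, 27%; 174 steps of the kind a 6 pi electrocyclic ring closure: -22.7 kcal/mol, 40%; 158 steps of the kind a loss of carbon monoxide from a furan-2,3-dione to an alpha-oxoketene: +18.8 kcal/mol, 69%. Within 7 points of the median of this step's class: there lie eight of ten or more of its steps, and so much a next step of the class has to allow for. B3LYP-D3(BJ)/def2-SVP puts this step's reaction energy too high: on the same geometries ωB97M-V/def2-TZVP gives -44.6 kcal/mol. At ωB97M-V/def2-TZVP the median reaction energy for this step's class would be about -52 kcal/mol in place of -43.0 kcal/mol.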